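`[CH:8]#[N+:9][O-:5].COC[CH:4]=[CH2:1]>>COC[C@@H:4]1[CH:8]=[N:9][O:5][CH2:1]1`

`[CH:8]#[N+:9][O-:5].CS[CH:4]=[CH2:1]>>CS[C@H:4]1[CH:8]=[N:9][O:5][CH2:1]1`

Read from left to right, both reactions drawn here are of one class: each is a 1,3-dipolar cycloaddition of a nitrile oxide to an alkene.

What stays the same in both reactions is the nitrile oxide, a chain of three atoms: C8 carries one hydrogen and a triple bond to N9, N9 has a formal positive charge, and O5 has a formal negative charge. The alkene partner also has a constant part: a terminal methylene, C1, double-bonded to C4, which bears one hydrogen. In both the methoxymethyl member and the methylthio member, two bonds form, C8-C4 and O5-C1, and no bond breaks as drawn. C4-C1 drops to a single bond, and C8-N9 becomes a double bond. The one group that is changed sits directly on C4, an atom that gains a bond: the methoxymethyl group in the methoxymethyl member, attached through its carbon, and the methylthio group in the methylthio member, attached through sulfur. Each product is a five-membered ring of C4, C8, N9, O5 and C1, with the group on C4.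

Which barrier is the lower is said only for gaps over 1.0 kcal/mol; all barriers here are electronic energies in the gas phase; the zero of both barriers is the separated molecules; the energies at both levels rest on the geometries optimised at B3LYP-D3(BJ)/def2-SVP.

At B3LYP-D3(BJ)/def2-SVP the barrier is 10.8 kcal/mol for the methoxymethyl member and 13.4 kcal/mol for the methylthio member; the gap is 2.6 kcal/mol, and the lower barrier is the methoxymethyl member's.

The barriers at ωB97M-V/def2-TZVP are 15.2 kcal/mol for the methoxymethyl member and 17.9 kcal/mol for the methylthio member: the two lie 2.7 kcal/mol apart, and the methoxymethyl member has the lower barrier.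

The barriers move by +4.4 kcal/mol for the methoxymethyl member and by +4.5 kcal/mol for the methylthio member between B3LYP-D3(BJ)/def2-SVP and ωB97M-V/def2-TZVP; the methylthio member's barrier less the methoxymethyl member's makes a gap of +2.6 kcal/mol before the change and of +2.7 kcal/mol after, a move of 0.1 kcal/mol.

Taking the counted pairs of the class together, 781 pairs of 884 reactions, the same change of level moves a barrier by 4.8 kcal/mol in the median and a pair's gap by 0.3 kcal/mol, sizes without sign; eight of ten gaps move by 0.6 kcal/mol or less; 445 of the pairs have a gap that is called at B3LYP-D3(BJ)/def2-SVP: at ωB97M-V/def2-TZVP the order is kept in 409 of these, turned round in none and too close to call in 36; this pair is among those counted.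

If a further pair of this class is in question, the gap at ωB97M-V/def2-TZVP is usually found within 0.6 kcal/mol of the gap at B3LYP-D3(BJ)/def2-SVP; against a gap's 0.3 kcal/mol, a barrier's own median move is 4.8 kcal/mol: twice as much or more; what is counted is how the change of level carries through a pair, not the error of either level.

Here the gap moves by 0.1 kcal/mol and so lies within the 0.6 kcal/mol that eight of ten keep; the pair's order holds: the methoxymethyl member has the lower barrier at B3LYP-D3(BJ)/def2-SVP and at ωB97M-V/def2-TZVP.

How often such an estimate holds was counted on some computed cases of the class; for further cases it may hold less often.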